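`Fc1c(F)c(F)c([C:8]([CH2:1][CH2:5][CH:3]=[CH2:2])=[CH2:9])c(F)c1F`

The pentafluorophenyl ring sits on C8, one of the reacting atoms. C8 also carries the methylene C9 through a double bond and the chain carbon C1. From C1 the chain runs through C5 to C3, and C3 bears the terminal methylene C2 through a second double bond. C1 and C5 are both methylene carbons.

The step runs `Fc1c(F)c(F)c([C:8]([CH2:1][CH2:5][CH:3]=[CH2:2])=[CH2:9])c(F)c1F>>Fc1c(F)c(F)c([C:8](=[CH2:1])[CH2:9][CH2:2][CH:3]=[CH2:5])c(F)c1F`.

As drawn, from left to right, this step is a Cope rearrangement.

The molecules on the two sides of this step are the same, though atoms have changed places: the step is degenerate.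

Across the step, a new bond C2-C9 forms and C5-C1 breaks. C8-C9 drops to a single bond and C1-C8 rises to a double bond. Likewise, C2-C3 drops to a single bond and C3-C5 rises to a double bond. At the saddle point the reacting atoms form a ring of six atoms, and they lie roughly as in the boat form of cyclohexane, not as in its chair form.

The forecaster pictured partial unpaired character on C8 at the transition state. A conjugated aryl ring on C8 should spread that character, and it should trim the barrier somewhat against a bare hexadiene chain. The forecaster assumed that the fluorines would pull electron density without interfering at the forming bond. The boat should add a penalty against the staggered chair, since its two allyl halves would lie eclipsed. The forecaster concluded that this penalty would outweigh the trim. The forecaster reasoned that reactant and product were the same molecule, so the two should lie level.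

How high, then, is the saddle point? What follows is electronic energy at ωB97M-V/def2-TZVP on geometries from B3LYP-D3(BJ)/def2-SVP in the gas phase, with each barrier counted from the reactant at its lowest located minimum, wherever nothing else is named. The calculation arrives at a 45.8 kcal/mol barrier in electronic energy above the reactant at its lowest located minimum at ωB97M-V/def2-TZVP//B3LYP-D3(BJ)/def2-SVP in the gas phase.

The blind forecast of 41.0 kcal/mol for the barrier in electronic energy above the reactant at its lowest located minimum at ωB97M-V/def2-TZVP//B3LYP-D3(BJ)/def2-SVP in the gas phase lies 4.8 kcal/mol under the calculated value.

The path itself ends in a minimum of its own, and that starting point enters next. The same saddle point stands at a 45.4 kcal/mol barrier in electronic energy above the minimum at the reactant end of the path at ωB97M-V/def2-TZVP//B3LYP-D3(BJ)/def2-SVP in the gas phase.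

The geometries now stay as they are and the level of theory changes. On the geometries optimised at B3LYP-D3(BJ)/def2-SVP, the saddle point's and those of the minima on both sides, the barrier in electronic energy above the reactant at its lowest located minimum in the gas phase comes to 39.2 kcal/mol at B3LYP-D3(BJ)/def2-SVP, 38.9 kcal/mol at B3LYP-D3(BJ)/def2-TZVP, 43.2 kcal/mol at M06-2X/6-311+G(d,p), 41.5 kcal/mol at PBE0-D3(BJ)/def2-SVP and 45.8 kcal/mol at ωB97M-V/def2-TZVP.

Each of the other levels can also be set against the level that supplied the geometries. In electronic energy in the gas phase, the change from B3LYP-D3(BJ)/def2-SVP to B3LYP-D3(BJ)/def2-TZVP//B3LYP-D3(BJ)/def2-SVP moves the barrier, counted from the reactant at its lowest located minimum, by 0.3 kcal/mol: the two values count as about the same. In electronic energy in the gas phase, the change from B3LYP-D3(BJ)/def2-SVP to PBE0-D3(BJ)/def2-SVP//B3LYP-D3(BJ)/def2-SVP raises the barrier, counted from the reactant at its lowest located minimum, by 2.3 kcal/mol. In electronic energy in the gas phase, the change from B3LYP-D3(BJ)/def2-SVP to M06-2X/6-311+G(d,p)//B3LYP-D3(BJ)/def2-SVP raises the barrier, counted from the reactant at its lowest located minimum, by 4.0 kcal/mol.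

There remains the place where the step leads. The path closes with a reaction energy of 1.4 kcal/mol in electronic energy between the minima at the two ends of the path at ωB97M-V/def2-TZVP//B3LYP-D3(BJ)/def2-SVP in the gas phase. The same path shows a reaction energy of 2.1 kcal/mol in electronic energy between the minima at the two ends of the path at B3LYP-D3(BJ)/def2-SVP in the gas phase. The step comes to a reaction energy of 0.0 kcal/mol in electronic energy between the reactant and the product, each at its lowest located minimum at ωB97M-V/def2-TZVP//B3LYP-D3(BJ)/def2-SVP in the gas phase.

The blind forecast of 0.0 kcal/mol for the reaction energy in electronic energy between the reactant and the product, each at its lowest located minimum at ωB97M-V/def2-TZVP//B3LYP-D3(BJ)/def2-SVP in the gas phase is exactly the calculated value and counts as a hit.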